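Let us begin at the reactant end of the path and simply read what stands on the board: `CN(C)C(=O)[C:9]1([N+:6](=[O:7])[O-:3])CCC[CH2:1]1`. We count five carbons in the ring, all of them saturated. C9 is the ring carbon with no hydrogen on it, and besides its two ring neighbours it carries two groups: the dimethylamide group and a nitro group, bound through N6. As drawn, N6 carries a positive formal charge, O3 a negative one, and O7 is the doubly bonded oxygen. C1 is a ring neighbour of C9, a methylene carbon, and H1 is one of its two hydrogens. Now the full step, as we draw it: `CN(C)C(=O)[C:9]1([N+:6](=[O:7])[O-:3])CCC[CH2:1]1>>CN(C)C(=O)[C:9]1=[CH:1]CCC1.[N:6](=[O:7])[OH:3]`. As drawn, from left to right, this step is a five-centre loss of nitrous acid from a nitroalkane.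

Let us go through what the drawing demands. H1 has to leave C1 and arrive on O3: H1-C1 breaks and H1-O3 forms. N6 has to leave the ring: C9-N6 breaks. That makes three bonds, two breaking and one forming. On the right of the arrow, C1-C9 rises to a double bond. The ring keeps its five carbons, the dimethylamide group stays on C9, and N6 goes off with O3, O7 and H1 as a separate molecule.

Two conventions go on the board beside the drawing. What follows is electronic energy at B3LYP-D3(BJ)/def2-SVP in the gas phase, with each barrier counted from the minimum at the reactant end of the path, wherever nothing else is named. The bond orders are of Wiberg's kind, in the IAO basis.

The path runs in one stage. We keep our eyes on C9-N6, H1-C1 and H1-O3. 24% into the stretch of the path in which the bonds change, the electronic energy at B3LYP-D3(BJ)/def2-SVP in the gas phase stands at 18.0 kcal/mol above the minimum at the reactant end of the path; H1-O3 is 2.05 Å long (bond order 0.03), H1-C1 is 1.10 Å long (0.90), C9-N6 is 1.89 Å long (0.61).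

Where does the transition state lie? The transition state is reached at 87% of the stretch of the path in which the bonds change. What do C9-N6, H1-C1 and H1-O3 look like at that saddle point? 87% into the stretch of the path in which the bonds change, the electronic energy at B3LYP-D3(BJ)/def2-SVP in the gas phase stands at 41.7 kcal/mol above the minimum at the reactant end of the path; H1-O3 is 1.30 Å long (bond order 0.39), H1-C1 is 1.33 Å long (0.44), C9-N6 is 2.36 Å long (0.17). How high does it stand? The climb comes out as a 41.7 kcal/mol barrier above the minimum at the reactant end of the path, in electronic energy at B3LYP-D3(BJ)/def2-SVP in the gas phase. Right beside it we set a 45.8 kcal/mol barrier above the minimum at the reactant end of the path, in electronic energy at ωB97M-V/def2-TZVP//B3LYP-D3(BJ)/def2-SVP in the gas phase. How far have the three bonds come there, counted by bond order? The three forming and breaking bonds have made 63% of their change in bond order at the transition state, on average: by that measure (under 40% early, over 60% late) it is late; where it lies on the way, in per cent of the stretch, is another measure.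

Now we follow H1 on its way from C1 to O3, and keep C9-N6 in view. 99% into the stretch of the path in which the bonds change, the electronic energy at B3LYP-D3(BJ)/def2-SVP in the gas phase stands at 33.1 kcal/mol above the minimum at the reactant end of the path; H1-O3 is 1.01 Å long (bond order 0.71), H1-C1 is 1.70 Å long (0.11), C9-N6 is 2.39 Å long (0.05). The point at 99% of that stretch is not the path's end: its energy stands 25.5 kcal/mol above the minimum at the product end of the path. The step as a whole carries a 7.6 kcal/mol reaction energy between the minima at the two ends of the path, in electronic energy at B3LYP-D3(BJ)/def2-SVP in the gas phase.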